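`C/[C:10](=[CH:3]/[CH-:7][N+:4](c1ccncc1)=[CH2:2])[CH3:6]`

One bond has to be made and one broken: H6-C6 breaks and H6-C2 forms in `C/[C:10](=[CH:3]/[CH-:7][N+:4](c1ccncc1)=[CH2:2])[CH3:6]>>C[C:10](/[CH:3]=[CH:7]\[N:4](c1ccncc1)[CH3:2])=[CH2:6]`. The step drawn here, read from left to right, is a [1,6] shift of hydrogen from a methyl group, cis to the dipole on the far carbon of the vinyl group, to the methylene end of a vinyl azomethine ylide, giving an N-methyl-1-aminodiene.

What does the drawing give us to work with? C6 is a methyl carbon on C10, which also carries a second methyl group and is double-bonded to C3. C3 is joined to C7, the carbon with the formal negative charge. C7 is bonded to N4, which has the formal positive charge, the pyridine ring and a double bond to the methylene carbon C2. The chain between the two carbons that exchange H6 therefore runs through C10, C3, C7 and N4. The drawn bonds along it have to rearrange: C6-C10 rises to a double bond, C3-C7 rises to a double bond, C10-C3 drops to a single bond, and N4-C2 drops to a single bond. The product carries neither formal charge.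

Is this one event or several? The path has a single stage, and its saddle point has a single imaginary frequency of 698i cm-1. How long are the two bonds to H6 at that point? The optimised structure has 1.58 Å for H6-C2 and 1.24 Å for H6-C6 at the transition state. Which of them carries the greater share of the motion in that mode? Of the stretching of the two forming and breaking bonds in the imaginary mode, H6-C2 makes up 67%.

How far has each bond come? Lengths need a companion measure here, and bond orders are Wiberg bond orders in the IAO basis and charges are IAO charges, at B3LYP-D3(BJ)/def2-SVP. The saddle point has H6-C2 with a bond order of 0.30 at the transition state and H6-C6 with a bond order of 0.63. As a measure of progress, on average the two forming and breaking bonds stand at 28% of their change in bond order. Taking the two bonds against each other, H6-C6 and H6-C2 are about equally far along at the transition state. Where between reactant and product does that leave the saddle point? This is an early transition state.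

Does H6 change its charge on the way there? The calculation has H6 with a charge of 0.13 e at the reactant end of the path and H6 with a charge of 0.14 e at the transition state.

Only now does energy enter: the setting, unless another is named: electronic energy, ωB97M-V/def2-TZVP//B3LYP-D3(BJ)/def2-SVP, the gas phase, with a barrier measured from the minimum at the reactant end of the path. How high is the step? The calculation finds a barrier of 5.1 kcal/mol in electronic energy above the minimum at the reactant end of the path at ωB97M-V/def2-TZVP//B3LYP-D3(BJ)/def2-SVP in the gas phase. How much of that rests on the choice of method? With the saddle point and the minima on both sides kept as optimised at B3LYP-D3(BJ)/def2-SVP, the barrier in electronic energy above the minimum at the reactant end of the path in the gas phase comes to 2.3 kcal/mol at B3LYP-D3(BJ)/def2-SVP, 2.9 kcal/mol at B3LYP/6-31G(d), 1.0 kcal/mol at PBE0-D3(BJ)/def2-SVP, 4.1 kcal/mol at ωB97X-D/6-311+G(d,p) and 5.1 kcal/mol at ωB97M-V/def2-TZVP. The reactant has two formal charges, so does a continuum medium move the barrier? Going from the gas phase to the SMD (solvation model based on density) continuum model of acetonitrile at B3LYP-D3(BJ)/def2-SVP, in electronic energy, moves the barrier, counted from the reactant at its lowest located minimum, by 0.3 kcal/mol: the two values count as about the same.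

Where does the step end? The path closes with a -33.9 kcal/mol reaction energy in electronic energy between the minima at the two ends of the path at ωB97M-V/def2-TZVP//B3LYP-D3(BJ)/def2-SVP in the gas phase.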